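What barrier does this step have in each of two kinds of calculation, where does it stand among the steps of its class, and what is to be allowed for on a next step of that class? In the reactant `[NH2:9][C:1](=[O:6])/[C:5](O)=[N:7]\O`, C1 is an amide carbon bearing the carbonyl oxygen O6 and the amino nitrogen N9, and its neighbour C5 bears a hydroxyl group and a double bond to N7, which carries a hydroxyl group of its own. The step as drawn is `O/[N:7]=[C:5](/O)[C:1](=[O:6])[NH2:9]>>O[N:7]([C:5](O)=[C:1]=[O:6])[NH2:9]`. In this step a nitrogen-nitrogen bond forms, a carbon-nitrogen bond breaks, a carbon-carbon single bond becomes a double bond and a carbon-nitrogen double bond becomes a single bond; the steps of its class, steps that start from one molecule, taken from a public data set and computed anew, all share this pattern of bonds between the same elements. In the steps of one class the same bonds change and the same ones share an atom; the members have at most 9 non-hydrogen atoms. The amino group passes from one end of the chain to the other: the new bond N9-N7 forms and the bond C1-N9 breaks, which takes the amide group apart. C5-C1 rises to a double bond, and C5-N7 drops to a single bond. At the saddle point four of the five labelled atoms, C1, C5, N7 and N9, form a ring, and O6 lies outside it. The product `[NH2:9][N:7](O)[C:5](O)=[C:1]=[O:6]` is a ketene: C1 now bears C5 and O6 alone, and N7 bears the amino group, its hydroxyl group and C5. Gas phase, electronic energies, barriers from the minimum at the reactant end of the path; the geometries come from B3LYP-D3(BJ)/def2-SVP. The barrier of this step: 95.9 kcal/mol at B3LYP-D3(BJ)/def2-SVP; 96.4 kcal/mol at ωB97M-V/def2-TZVP; the move, +0.5 kcal/mol. Over 67 steps of the class, computed alike, that change has a median of +2.0 kcal/mol; its middle eight tenths run from -0.9 kcal/mol to +4.8 kcal/mol: this step lies inside that span. The class's median move, +2.0 kcal/mol, is smaller than the allowance, so it is the allowance that counts; for a next step computed alike expect the barrier at ωB97M-V/def2-TZVP within 2.9 kcal/mol of its barrier at B3LYP-D3(BJ)/def2-SVP plus the class's median: it held in eight of ten or more of these steps. If nothing is added, this step's barrier at B3LYP-D3(BJ)/def2-SVP is 0.5 kcal/mol off the one at ωB97M-V/def2-TZVP; once the median is added the distance is 1.5 kcal/mol (the sum: 97.9 kcal/mol): within the allowance; for this one step adding the median widens the miss. This step belongs to the 67 steps counted.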